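I start with the bonds in `C[C:4]#[C:3][CH2:2][O:8][S@:5](=O)c1cccnc1>>C[C:4](=[C:3]=[CH2:2])[S:5](=O)(c1cccnc1)=[O:8]`: C4-S5 forms and C2-O8 breaks. I check the atoms. C4 carries the methyl group and is triply bonded to C3. C2 is the methylene carbon between C3 and O8. O8 links that carbon to S5, which also holds the second oxygen and the pyridine ring. So the sulfur has to reach the far end of the alkyne, while the oxygen lets go of the carbon next to the near end.

Next, the other bonds along that chain. C4-C3 drops to a double bond. C3-C2 rises to a double bond. O8-S5 rises to a double bond, and O8 stays on S5. The methyl group stays on C4, and the pyridine ring stays on S5. The product has a terminal methylene at C2, a central carbon at C3, and S5 on C4 with two oxygens. In the calculation, the reacting atoms form a ring of five atoms at the transition state.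

The step drawn here, read from left to right, is a [2,3] rearrangement of a propargyl sulfinate to an allenyl sulfone.

Now my questions. How high is the saddle point? What becomes of that number when the geometries stay and the level changes? Where does the step end in energy?

I fix the terms: here the level is ωB97M-V/def2-TZVP//B3LYP-D3(BJ)/def2-SVP in the gas phase, energies are told in electronic energy and a barrier is measured from the minimum at the reactant end of the path, save where something else is named. For `CC#CCO[S@](=O)c1cccnc1`, the calculation gives a 33.2 kcal/mol barrier in electronic energy above the minimum at the reactant end of the path at ωB97M-V/def2-TZVP//B3LYP-D3(BJ)/def2-SVP in the gas phase.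

That is one number for this saddle point, so I line up the others. With the saddle point and the minima on both sides kept as optimised at B3LYP-D3(BJ)/def2-SVP, the barrier in electronic energy above the minimum at the reactant end of the path in the gas phase comes to 33.8 kcal/mol at B3LYP-D3(BJ)/def2-SVP, 33.9 kcal/mol at PBE0-D3(BJ)/def2-SVP, 27.7 kcal/mol at PBE0-D3(BJ)/def2-TZVP, 32.8 kcal/mol at ωB97X-D/def2-TZVP and 33.2 kcal/mol at ωB97M-V/def2-TZVP.

I take them one at a time against the level of the geometry. Going from B3LYP-D3(BJ)/def2-SVP to PBE0-D3(BJ)/def2-SVP//B3LYP-D3(BJ)/def2-SVP, in electronic energy in the gas phase, moves the barrier, counted from the minimum at the reactant end of the path, by 0.1 kcal/mol: the two values count as about the same. Next, going from B3LYP-D3(BJ)/def2-SVP to PBE0-D3(BJ)/def2-TZVP//B3LYP-D3(BJ)/def2-SVP, in electronic energy in the gas phase, lowers the barrier, counted from the minimum at the reactant end of the path, by 6.1 kcal/mol. Then, going from B3LYP-D3(BJ)/def2-SVP to ωB97X-D/def2-TZVP//B3LYP-D3(BJ)/def2-SVP, in electronic energy in the gas phase, moves the barrier, counted from the minimum at the reactant end of the path, by 1.0 kcal/mol: the two values count as about the same.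

Now the end of the path, at `C=C=C(C)S(=O)(=O)c1cccnc1`. I find a reaction energy that comes to -0.1 kcal/mol in electronic energy between the minima at the two ends of the path at B3LYP-D3(BJ)/def2-SVP in the gas phase. I also find a reaction energy that comes to -12.0 kcal/mol in electronic energy between the minima at the two ends of the path at ωB97M-V/def2-TZVP//B3LYP-D3(BJ)/def2-SVP in the gas phase.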